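`C#[C:2][C:4](C)(C[CH:6]=[O:8])[NH2:9]`

In the reactant, C4 carries four groups: a methyl group, the primary amino group through N9, the ethynyl group through C2, and a methylene group joined to the aldehyde carbon C6, which bears the carbonyl oxygen O8. The reaction as drawn is `C#[C:2][C:4](C)(C[CH:6]=[O:8])[NH2:9]>>[H]/[N:9]=[C:4](\C)C[CH:6]([OH:8])[C:2]#C`. A carbon-carbon bond forms, a hydrogen-oxygen bond forms, a carbon-carbon bond breaks, a hydrogen-nitrogen bond breaks, a carbon-nitrogen single bond becomes a double bond and a carbon-oxygen double bond becomes a single bond: this step and the other members of its class, steps that start from one molecule, taken from a public data set and computed anew, share this pattern of bonds. Membership goes by the changing bonds and by which of them share an atom, not by what else the molecule bears; the largest member has 10 non-hydrogen atoms.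

The reactant is an amino aldehyde with a terminal alkyne, and one methylene carbon separates C4 from C6. N9 bears two hydrogens, one of them H9. C6 bears one hydrogen besides O8, and C2 is the inner carbon of the triple bond. In this one step, C4-C2 breaks and C6-C2 forms, while N9-H9 breaks and O8-H9 forms. C4-N9 rises to a double bond, and C6-O8 drops to a single bond. At the saddle point the reacting atoms form a ring of six atoms. The product, `[H]/[N:9]=[C:4](\C)C[CH:6]([OH:8])[C:2]#C`, is an imine and a secondary alcohol: C4 now bears the double bond to N9, which has one hydrogen, and C6 now bears the ethynyl group and the hydroxyl group made up of O8 and the former H9.

Measured from the minimum at the reactant end of the path, the two barriers share one level, B3LYP-D3(BJ)/def2-SVP in the gas phase, which also gave geometries and harmonic frequencies; in this class one molecule passes through the saddle point. To the electronic barrier is added the change in zero-point energy, the energy that a molecule's vibrations keep even at absolute zero. In electronic energy the barrier is 49.4 kcal/mol, with zero-point energy 47.8 kcal/mol: this step's correction comes to -1.6 kcal/mol. In the 53 steps counted for this class the median correction is -3.3 kcal/mol, four in five from -4.6 kcal/mol to -1.9 kcal/mol; this step's correction lies over that range. A margin of 1.4 kcal/mol around the electronic barrier less 3.3 kcal/mol took in at least four in five of these steps: keep it for a further step. What the median correction gives here, 46.1 kcal/mol, misses the computed 47.8 kcal/mol by 1.7 kcal/mol: outside the margin.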